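The groups on the reacting atoms can be read off the drawing: `C#[C:3][N:5](O)[C:1](N)=[O:2]>>C#[C:3][O:2]/[C:1](N)=[N:5]/O`. A carbon-oxygen bond forms, a carbon-nitrogen bond breaks, a carbon-nitrogen single bond becomes a double bond and a carbon-oxygen double bond becomes a single bond: this step and the other members of its class, steps that start from one molecule, taken from two public data sets and computed anew, share this pattern of bonds. Membership goes by the changing bonds and by which of them share an atom, not by what else the molecule bears; the largest member has 10 non-hydrogen atoms. The reactant `C#[C:3][N:5](O)[C:1](N)=[O:2]` is a urea in which one nitrogen, N5, carries a hydroxyl group and an ethynyl group, bound through C3, beside the carbonyl carbon C1. C1 bears the double bond to O2 and an amino group. C3 has a triple bond to the unlabelled terminal carbon, and its remaining bond runs to N5. O2 has no partner but C1. The four reacting atoms lie in one chain, C3 to N5 to C1 to O2, whose two ends are the atoms of the new bond. The ethynyl group passes from nitrogen to oxygen in this step: C3-O2 forms and N5-C3 breaks. N5-C1 rises to a double bond, and C1-O2 drops to a single bond. At the saddle point the reacting atoms form a ring of four atoms. In the product `C#[C:3][O:2]/[C:1](N)=[N:5]/O`, O2 is an ether oxygen between C1 and C3, and N5 carries the hydroxyl group beside its double bond to C1. Gas phase, electronic energies, barriers from the minimum at the reactant end of the path; the geometries come from B3LYP-D3(BJ)/def2-SVP. +0.5 kcal/mol: by so much this step's barrier moves from B3LYP/def2-SVP, 66.0 kcal/mol, to B3LYP-D3(BJ)/def2-SVP, 66.5 kcal/mol. Its class, 122 steps computed alike, has a median of +0.3 kcal/mol for that change, with eight of ten from -0.5 kcal/mol to +1.0 kcal/mol: this step lies inside that span. The class's median move is small, +0.3 kcal/mol, so it is the allowance that counts; what carries over to a next step computed alike is the barrier at B3LYP/def2-SVP plus the class's median, with an allowance of 0.8 kcal/mol, as an estimate of the barrier at B3LYP-D3(BJ)/def2-SVP: it held in eight of ten or more of these steps. Two distances for this step: 0.5 kcal/mol between its barriers at B3LYP/def2-SVP and at B3LYP-D3(BJ)/def2-SVP as they stand, 0.2 kcal/mol once the median is added (66.3 kcal/mol): the latter is within the allowance. This step is itself among the 122 steps counted.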